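The bonds to be made and broken are named by the atom labels of the reaction as drawn: `CCC[CH2:1][OH:5].COC[N:9]=[CH2:2]>>CCC[CH:1]=[O:5].COC[NH:9][CH3:2]`. The step drawn here, read from left to right, is an uncatalysed transfer of two hydrogens from an alcohol to an imine. Two bonds form, H1-C2 and H5-N9, and two break, H1-C1 and O5-H5. On the left stand two neutral, open-chain molecules. The alcohol is a straight chain of four carbons with C1 at its end. C1 carries O5, H1, a second, unnamed hydrogen and a propyl chain, and O5 carries H5. In the imine, C2 is a methylene end doubly bonded to N9. C2 bears hydrogens alone beside N9, with no carbon substituent. N9 bears a methoxymethyl group: a methylene carbon joined to an oxygen, which in turn carries a methyl group. On the right stand an aldehyde and an amine. The aldehyde is butanal, in which C1-O5 rises to a double bond and C1 carries the unnamed hydrogen and the propyl chain. In the amine, C2-N9 drops to a single bond. C2 is now a methyl group that holds the former H1, and N9 holds the former H5 beside C2 and the methoxymethyl group. Both levels are run on one set of geometries, from B3LYP-D3(BJ)/def2-SVP; each reaction energy is taken between the separate, relaxed molecules of the two sides; electronic energies in the gas phase are used throughout. From M06-2X/def2-TZVP to ωB97M-V/def2-TZVP this step's reaction energy goes from -10.2 kcal/mol to -11.4 kcal/mol, a shift of -1.2 kcal/mol. For this class (168 counted steps), shifts run from -1.6 kcal/mol to -0.9 kcal/mol in eight cases of ten, with a median of -1.2 kcal/mol; this step, one of those counted, lies inside that span. Given a further step of the class, take 1.2 kcal/mol off its reaction energy at M06-2X/def2-TZVP to estimate the one at ωB97M-V/def2-TZVP, give or take 0.4 kcal/mol, that span's farthest reach from its median; the margin tells how well the one level can stand in for the other in this class, not how accurate either is. Worked on this step, -10.2 kcal/mol less 1.2 kcal/mol makes -11.4 kcal/mol: the value at ωB97M-V/def2-TZVP, to the tenth.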